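The pyridine ring stays the same on both sides, with its furan and the piperidine whose ring shares one carbon with a lactam. The chelate stays too. I look at the step: `[Pd+:4]<-1(<-[P:1](C)(C)CC[P:2]1(C)C)[CH2:5][CH2:3]c1c(N2CCC3(CC2)C(NCC3)=O)c(cnc1)-c1ccoc1>>[PdH+:4]<-1<-2(<-[P:1](C)(CC[P:2]2(C)C)C)<-[CH2:5]=[CH:3]1c1cncc(c1N1CCC2(CC1)CCNC2=O)-c1cocc1`. The change drawn is a beta-hydride elimination at cationic palladium. I read the metal first. Pd4 holds P1, P2 and C5, and C5 leads to C3, which carries the pyridine ring. In the starting complex Pd4 carries bis(dimethylphosphino)ethane. The neural network potential OrbMol v2 yielded both geometries and energies. By the drawing, Pd4-H3 forms, and C3-H3 breaks; C3 joins Pd4 as part of the bound alkene. This is a single step of the cycle, from a complex taken as already formed. At the start H3 and C3 are held by Pd4 in an agostic contact, which the drawing leaves out. At the start C5 stands across Pd4 from P1, at the end the former H3 from P2, and no rearranged form was examined.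

The forecaster had the kind of step, the drawing and a short note on the start, and no number. The forecaster reasoned that the agostic start had already paid most of the cost of bringing H3 to the metal, and that the electrophilic cation and its donating chelate left only a short, cheap slide. The saddle point was placed late in bond terms, as such palladium hydrides have almost no well between the agostic and hydride-olefin forms. The forecaster then saw H3 ending opposite P2, a strong donor facing a strong donor, which was destabilising. Against this it weighed conjugation of the new double bond with the electron-poor pyridine ring, limited by the neighbouring piperidine group twisting that ring. That group also crowded C3, it reasoned, and a planar carbon relieved some strain while weakening the hold on the olefin. It concluded that the hydride-olefin form lay slightly uphill, just below the saddle point.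

I check H3 first. C3-H3 is 1.17 Å in the first minimum and 1.70 Å at the saddle. The guess for C3-H3 at the saddle point, 1.45 Å, proved 0.25 Å too short. Pd4-H3 goes from 1.60 Å at the saddle to 1.57 Å in the second minimum. The guess of 1.60 Å for Pd4-H3 at the saddle met the computed value. I turn to the carbons. Pd4-C3 moves from 2.37 Å in the first minimum to 2.28 Å at the transition state. In the first minimum Pd4-C5 is 2.03 Å, at the transition state 2.15 Å, in the second minimum 2.28 Å. C5-C3 goes from 1.50 Å through 1.41 Å in the transition structure to 1.36 Å. Now the phosphorus atoms. Pd4-P1 goes from 2.36 Å in the first minimum to 2.29 Å at the saddle point and to 2.24 Å in the second minimum. Pd4-P2 is 2.24 Å in the first minimum, 2.32 Å at the transition state and 2.36 Å in the second minimum.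

I take the energies last. OrbMol v2 was fitted to ωB97M-V/def2-TZVPD; a small network trained at that level on similar steps corrected its electronic energies. Zero-point energy is left out of the electronic energies, while a hydrogen moves in this step. The system is a cation with one charge, taken without a counterion. Gas-phase electronic energy is meant, measured from the starting minimum. I read a barrier that comes to 7.2 kcal/mol. The barrier is that of a single initial conformer. Counted from the start, the final form is 4.1 kcal/mol higher. For the barrier the forecast stood at 5.5 kcal/mol, 1.7 kcal/mol too low. The guess for end minus start, 3.0 kcal/mol, ended up 1.1 kcal/mol too low.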